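Study note on one step. The forecaster saw the two structures, the bonds that change, the level and the medium. It saw no number of the calculation. The step as drawn: `C[N+:4](=[CH2:9])[N-:5]C(=O)C(F)(F)F.C[C:2](CO)=[CH2:7]>>C[N:4]1[CH2:9][CH2:7][C@@:2](C)(CO)[N:5]1C(=O)C(F)(F)F`

The step drawn here, read from left to right, is a 1,3-dipolar cycloaddition of an azomethine imine to an alkene. Partner A is `[CH2:9]=[N+:4](C)[N-:5]C(=O)C(F)(F)F`, which bears N4, N5 and C9, and partner B is `[CH2:7]=[C:2](C)CO`, which bears C2 and C7.

Reading the drawing before anything else. N4 carries a methyl group and is double-bonded to the methylene carbon C9. N5 is the formally negative nitrogen, and it bears the trifluoroacetyl group. On the other side, C7 is the terminal methylene of the alkene, and C2 carries a methyl and a hydroxymethyl group. C9-C7 forms and N5-C2 forms. C9-N4 drops to a single bond, and C7-C2 drops to a single bond. The product is drawn with a five-membered ring.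

Now the forecaster's line of thought, kept short. The forecaster reasoned that the trifluoroacetyl group would drain charge from N5. It expected the empty orbital of the dipole to be concentrated at C9. The forecaster pictured the alkene pi orbital donating into that orbital. C7 should be the nucleophilic end, because the groups on C2 should stabilise positive character there. The forecaster concluded that C9-C7 would form first. It expected N5-C2 to stay long, because C2 would be turning quaternary. For the barrier, the forecaster reasoned that the trifluoroacetyl group would stabilise the reactant by delocalising the negative charge. That should raise the barrier, and the two substituents on C2 should add a further cost at the forming N5-C2 contact. The forecaster expected a strongly exothermic step, because two pi bonds would become two sigma bonds and a ring would close. It concluded that the transition state should lie early, with both forming bonds still long.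

On to the calculation. The level is ωB97M-V/def2-TZVP//B3LYP-D3(BJ)/def2-SVP in the gas phase, the energies are given in electronic energy and a barrier is counted from the separated molecules, unless something else is named. Start with the energy of the whole step: the two sides differ by a -49.4 kcal/mol reaction energy between the separate, relaxed molecules of the two sides, in electronic energy at ωB97M-V/def2-TZVP//B3LYP-D3(BJ)/def2-SVP in the gas phase. The climb to the saddle point comes out as a barrier of 8.3 kcal/mol above the separated molecules, in electronic energy at ωB97M-V/def2-TZVP//B3LYP-D3(BJ)/def2-SVP in the gas phase. The blind forecast of 20.0 kcal/mol for the barrier in electronic energy above the separated molecules at ωB97M-V/def2-TZVP//B3LYP-D3(BJ)/def2-SVP in the gas phase proved 11.7 kcal/mol too high.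

Next, the shape of the route. The path runs in one stage.

Then the geometry of the saddle point. The optimised structure has a C9-C7 distance of 2.21 Å at the transition state. The forecast of 2.15 Å for C9-C7 proved 0.06 Å too short, which counts as a hit. The other forming bond stands at an N5-C2 distance of 2.59 Å. The forecast of 2.45 Å for N5-C2 proved 0.14 Å too short, which counts as a hit. For comparison, the finished ring has a C9-C7 distance of 1.54 Å at the product end of the path and an N5-C2 distance of 1.51 Å.

What does it cost to bring the partners into that geometry? Partner A pays an electronic distortion energy of partner A of 23.0 kcal/mol at B3LYP-D3(BJ)/def2-SVP in the gas phase. Partner B pays an electronic distortion energy of partner B of 6.7 kcal/mol at B3LYP-D3(BJ)/def2-SVP in the gas phase. Opposite these two stands an electronic interaction energy of -28.7 kcal/mol between the two distorted partners at the transition state at B3LYP-D3(BJ)/def2-SVP in the gas phase.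

How far have the bonds come? The charges are IAO charges and the bond orders are of Wiberg's kind, in the IAO basis, at B3LYP-D3(BJ)/def2-SVP. The new bonds show a bond order of 0.34 for C9-C7 at the transition state and a bond order of 0.13 for N5-C2. The two bonds drawn double in the reactants show a bond order of 1.44 for C9-N4 and a bond order of 1.58 for C7-C2. Charge has moved between the molecules too: partner B has given up 0.09 e of charge at the transition state, and partner A has taken up 0.09 e of charge at the transition state. In terms of progress, C9-C7 has made 31% of its change in bond order at the transition state, and N5-C2 has made 14% of its change in bond order. The pair comes with a synchronicity of 0.62 at the transition state. Along the path N5-C2 lags behind C9-C7. The two forming bonds have made 23% of their change in bond order on average at the transition state. The blind forecast that the transition state would be early holds: this is an early transition state.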